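Which groups sit on the reacting atoms? The step as drawn is `COC[Se:3]C.Clc1ccc([C:4](=[O:8])[O:9][OH:2])cc1>>COC[Se@@:3](C)=[O:2].Clc1ccc([C:4]([OH:8])=[O:9])cc1`. Se3 of the selenide `COC[Se:3]C` carries a methyl group and a methoxymethyl group, whose methylene carbon stands between Se3 and the ether oxygen. O2 of the peracid `Clc1ccc([C:4](=[O:8])[O:9][OH:2])cc1` is bonded to O9 and to H2, and O9 is bonded to the carbonyl carbon C4, whose double-bonded oxygen is O8. C4 stands on a benzene ring with a chlorine para to it. The step drawn here, read from left to right, is an oxidation of a selenide to the selenoxide by a peracid.

What stands on the right-hand side? There are two molecules, the selenoxide `COC[Se@@:3](C)=[O:2]` and the carboxylic acid `Clc1ccc([C:4]([OH:8])=[O:9])cc1`. In the selenoxide, Se3 has O2 as a third substituent, joined by a bond drawn double, and the drawing gives this centre a defined configuration. No atom on either side carries a formal charge as drawn.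

Which bonds are new and which are gone? Se3-O2 forms and H2-O8 forms, while O2-O9 breaks and O2-H2 breaks. O2 passes from O9 to Se3, and H2 passes from O2 to O8. In the peracid, two atoms separate O2 from O8, namely O9 and C4.

What becomes of the oxygens on C4? C4-O8 drops to a single bond, and O8 bears the former H2 in the acid. O9-C4 rises to a double bond, and O9 is the carbonyl oxygen of the acid.

One set of geometries, optimised at B3LYP-D3(BJ)/def2-SVP, serves both levels; a reaction energy is the difference between the separate, relaxed molecules of the two sides; the comparison is of electronic energies in the gas phase. The reaction energy of this step is -23.8 kcal/mol at B3LYP-D3(BJ)/def2-SVP, -28.8 kcal/mol at ωB97M-V/def2-TZVP; the shift is -5.0 kcal/mol. In this class, with 36 steps counted, the same change of level shifts the reaction energy by -5.4 kcal/mol in the median, by -6.0 kcal/mol to -4.1 kcal/mol in eight of ten; this step, one of those counted, lies inside that span. For a further step of this class, take 5.4 kcal/mol off the value at B3LYP-D3(BJ)/def2-SVP, and the result estimates its reaction energy at ωB97M-V/def2-TZVP, give or take 1.3 kcal/mol, that span's farthest reach from its median; such a margin covers the move from one level to the other and says nothing of the error left at the second. For this step the rule yields -23.8 kcal/mol less 5.4 kcal/mol, that is -29.2 kcal/mol, where ωB97M-V/def2-TZVP gives -28.8 kcal/mol, 0.4 kcal/mol away, inside the margin.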